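`C=[CH:7][O:5][CH2:6][NH:2]C#N`

In the reactant a vinyl group sits on O5 and a cyano group on N2, and the methylene carbon C6 links these two atoms, as the reaction shows: `C=[CH:7][O:5][CH2:6][NH:2]C#N>>[O:5]=[CH2:6].C=[CH:7][NH:2]C#N`. A carbon-nitrogen bond forms, a carbon-nitrogen bond breaks, a carbon-oxygen bond breaks and a carbon-oxygen single bond becomes a double bond: this pattern the step shares with the other members of its class, steps that start from one molecule, all from two public data sets, all recomputed alike. For the class it counts which bonds change and which of them share an atom, nothing else in the molecule; no member has more than 10 non-hydrogen atoms. C7, the inner carbon of the vinyl group, bears one hydrogen and a double bond to the terminal methylene carbon, and its single bond runs to O5. O5 carries no hydrogen and has two neighbours, C7 and C6. C6 bears two hydrogens. N2 has three neighbours: C6, one hydrogen and the carbon of the cyano group. The chain C7, O5, C6, N2 is open, and C7 and N2 stand three bonds apart. In the step N2-C7 forms as a new bond, while C7-O5 breaks and C6-N2 breaks. C6-O5 rises to a double bond. At the saddle point the reacting atoms C7, O5, C6 and N2 form a ring of four atoms. The products are formaldehyde, `C=O`, and `C=[CH:7][NH:2]C#N`, in which the vinyl group stands on N2 beside the hydrogen and the cyano group. Electronic energies in the gas phase, barriers from the minimum at the reactant end of the path; both levels on geometries from B3LYP-D3(BJ)/def2-SVP. 76.2 kcal/mol at B3LYP-D3(BJ)/def2-SVP, 75.0 kcal/mol at ωB97M-V/def2-TZVP: this step's barrier moves by -1.2 kcal/mol between the two. That move has a median of +1.0 kcal/mol in its class (128 steps computed alike) and runs from -1.4 kcal/mol to +4.9 kcal/mol in eight of ten: this step lies inside that span. Here the allowance outweighs the class's median move, +1.0 kcal/mol; take the barrier at B3LYP-D3(BJ)/def2-SVP of a next step computed alike and add the median of its class; the barrier at ωB97M-V/def2-TZVP should lie within 3.9 kcal/mol of that: of the steps counted, eight of ten or more bear that out. If nothing is added, this step's barrier at B3LYP-D3(BJ)/def2-SVP is 1.2 kcal/mol off the one at ωB97M-V/def2-TZVP; with the median added the sum reads 77.2 kcal/mol and misses by 2.2 kcal/mol: within the allowance; here the barrier at B3LYP-D3(BJ)/def2-SVP taken as it is lies nearer than the sum. This step is one of the 128 steps counted.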